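`C[Si](C)(C)[N:9]=[N+:8]=[N-:7].CCOC[C:1]#[CH:5]`

What happens to the barrier of this azide and alkyne cycloaddition when the group on N9 is changed from trimethylsilyl to cyanomethyl?

Let us begin with what the drawing gives us. The trimethylsilyl member runs `C[Si](C)(C)[N:9]=[N+:8]=[N-:7].CCOC[C:1]#[CH:5]>>CCOC[c:1]1[n:7][n:8][n:9]([Si](C)(C)C)[cH:5]1`. The cyanomethyl member has the azide `N#CCN=[N+]=[N-]` in place of `C[Si](C)(C)N=[N+]=[N-]`, and the alkyne `C#CCOCC` stays the same in both.

Look at N9, the azide nitrogen that carries the group. In the trimethylsilyl member a silicon atom is bonded directly to N9, and three methyl groups sit on that silicon. In the cyanomethyl member a methylene carbon is bonded to N9, and the cyano group sits on that methylene, two bonds from N9. N9 is itself a reacting atom: N9-C5 forms to the unsubstituted end of the alkyne, and N7-C1 forms at the other end of the azide, to the alkyne carbon that bears the ether side chain. N8 sits between N9 and N7 and gains no new bond. The change, then, stands on an atom that gains a bond. The product has a ring of five atoms, N9, N8, N7, C1 and C5, and the group stays on N9 in it.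

What should such a change do? The forecaster reasoned that the cyano group would pull electron density from N9 through the methylene. That pull would lower the energy of the azide's empty orbital and would make the azide more eager to accept density from the alkyne. The forecaster thought that silicon would push density toward N9 and would raise the azide's orbitals. It expected those raised orbitals to weaken the interaction with the alkyne. The forecaster concluded that the cyanomethyl azide should reach its transition state more easily. The forecaster argued that the methylene would insulate the cyano group, and it guessed the size of the gap from that.

What follows is electronic energy at ωB97M-V/def2-TZVP on geometries from B3LYP-D3(BJ)/def2-SVP in the gas phase, with each barrier counted from the separated molecules, wherever nothing else is named. On the order of the two members, the blind forecast that the cyanomethyl member would have the lower barrier holds: the barrier in electronic energy above the separated molecules at ωB97M-V/def2-TZVP//B3LYP-D3(BJ)/def2-SVP in the gas phase for the cyanomethyl member, 18.8 kcal/mol, is lower than that for the trimethylsilyl member, 21.6 kcal/mol. The blind forecast of 2.0 kcal/mol for the gap by which the cyanomethyl member would lie below the other, both barriers taken in electronic energy above the separated molecules at ωB97M-V/def2-TZVP//B3LYP-D3(BJ)/def2-SVP in the gas phase, came out 0.8 kcal/mol too small, which counts as a hit. Set side by side, the barrier in electronic energy above the separated molecules at ωB97M-V/def2-TZVP//B3LYP-D3(BJ)/def2-SVP in the gas phase of the trimethylsilyl member lies 2.8 kcal/mol above that of the cyanomethyl member. A second pair of barriers stands beside these: the barrier in electronic energy above the separated molecules at B3LYP-D3(BJ)/def2-SVP in the gas phase for the cyanomethyl member, 12.8 kcal/mol, is lower than that for the trimethylsilyl member, 16.0 kcal/mol.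

Now take each transition state in turn. By bond order is meant the Wiberg bond order in the IAO basis, by charge the IAO charge, at B3LYP-D3(BJ)/def2-SVP. The group stands on N9. The bond to ask about next is N9-C5, with N7-C1 as the other new bond. At the transition state of the trimethylsilyl member, N9-C5 and N7-C1 are about equally far along. Turning to the other azide, N7-C1 and N9-C5 are about equally far along at the transition state of the cyanomethyl member. As for the place of the saddle point on the path, the transition state is early in both members. Several further measures can be put side by side: the two members are about the same in the mean share of their change in bond order that the two forming bonds have made, the charge on C5, the charge on C1 and the synchronicity, all at the transition state.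

Where does each path end? The reaction energy in electronic energy between the separate, relaxed molecules of the two sides at ωB97M-V/def2-TZVP//B3LYP-D3(BJ)/def2-SVP in the gas phase for the trimethylsilyl member, -68.1 kcal/mol, is higher than that for the cyanomethyl member, -74.8 kcal/mol.

The charges on the two azide ends are what we look at now. At N9, which carries the group, the charge on N9 at the transition state of the trimethylsilyl member, -0.43 e, is more negative than that at the transition state of the cyanomethyl member, -0.21 e. At N7, the terminal nitrogen that meets C1, the charge on N7 at the transition state of the trimethylsilyl member, -0.19 e, is more negative than that at the transition state of the cyanomethyl member, -0.14 e.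

Does the charge on N7 at the transition state go along with the barrier here?

In this pair the lower barrier in electronic energy above the separated molecules at ωB97M-V/def2-TZVP//B3LYP-D3(BJ)/def2-SVP in the gas phase goes with the less negative charge on N7 at the transition state.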